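A trifluoromethyl group on one carbon, a methyl group on one nitrogen and a methoxymethyl group on an alkene carbon: these are what the reacting atoms carry in `C[N-:4][N+:7]#[C:3]C(F)(F)F.COC[CH:8]=[CH2:6]>>COC[C@@H:8]1[C:3](C(F)(F)F)=[N:7][N:4](C)[CH2:6]1`.

The step drawn here, read from left to right, is a 1,3-dipolar cycloaddition of a nitrile imine to an alkene.

What does the nitrile imine bring? The molecule `C[N-:4][N+:7]#[C:3]C(F)(F)F` offers a chain of three reacting atoms: C3, N7 and N4. C3 carries the trifluoromethyl group and is joined to N7 by a triple bond. N7 has the formal positive charge and N4 the formal negative charge, and N4 bears the methyl group. No hydrogen sits on any of these three atoms.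

What does the alkene bring? The molecule `[CH2:6]=[CH:8]COC` offers two reacting atoms, C8 and C6, which share the double bond. C8 bears one hydrogen and the methoxymethyl group. C6 is a methylene end with two hydrogens. This partner has no formal charge.

Which atoms meet? Two bonds form. C3-C8 is a new bond, and it joins the carbon with the trifluoromethyl group to the alkene carbon with the methoxymethyl group. N4-C6 is the other new bond, and it joins the methyl-bearing nitrogen to the methylene end.

What becomes of the multiple bonds? C8-C6 drops to a single bond. C3-N7 is drawn triple on the left of the reaction and double on the right.

What is new in the product? The molecule `COC[C@H:8]1[CH2:6][N:4](C)[N:7]=[C:3]1C(F)(F)F` holds a ring of five atoms, closed by the two new bonds, and C3 and N7 share its one double bond. Both formal charges are absent from it, C8 is a stereocentre drawn in one configuration, and C6 is a methylene group of the ring.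

Both barriers count from the separated molecules, at B3LYP-D3(BJ)/def2-SVP in the gas phase, with geometries and harmonic frequencies of that level; in this class two molecules meet at the saddle point. Added here is the change in zero-point energy, the energy that a molecule's vibrations keep even at absolute zero. This reaction's barrier: 2.0 kcal/mol in electronic energy, 3.2 kcal/mol with zero-point energy; the correction is +1.2 kcal/mol. 176 reactions of the class are counted: their median correction is +1.4 kcal/mol, and four of five run from +0.8 kcal/mol to +1.6 kcal/mol. Adding 1.4 kcal/mol to the electronic barrier of each of these reactions gave the one with zero-point energy to within 0.6 kcal/mol in at least four cases in five: the margin to keep. Here: 2.0 kcal/mol plus 1.4 kcal/mol makes 3.4 kcal/mol, against 3.2 kcal/mol computed: 0.2 kcal/mol apart, inside the margin.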